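Take the reactant end of the path, before any bond has started to change. The step as drawn is `C[C@@:4]1(CO)[CH:3]=[CH:1][CH2:7]1>>C/[C:4](CO)=[CH:3]/[CH:1]=[CH2:7]`. As drawn, from left to right, this step is an electrocyclic ring opening of a cyclobutene.

The reactant holds a four-membered ring of carbon atoms, and going round that ring one meets C4, C3, C1 and C7. C3 and C1 share the one double bond of the ring and carry one hydrogen each. C7 is a methylene carbon, joined to C1 on one side and to C4 on the other. C4 carries no hydrogen: its four bonds go to C3, to C7, to a methyl group and to a hydroxymethyl group, and it is drawn as a stereocentre with a defined configuration.

The product is an isomer of the reactant, an open chain with no ring in it. Its four reacting atoms now run in a line from C4 through C3 and C1 to C7, and they form a diene.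

Reading the two structures against each other gives the changes. C4-C7 breaks, and the ring opens there. No bond forms between atoms that were unconnected in the reactant. C4-C3 rises to a double bond. C1-C7 rises to a double bond. C3-C1 drops to a single bond.

Now the groups at the reacting atoms. C4 is the one reacting atom that bears anything besides carbon of the ring and hydrogen, and both of its groups stay on it from end to end. The hydroxyl group stays on its methylene carbon, one atom away from C4, and none of its bonds changes as drawn. C3 and C1 bear one hydrogen each on both sides of the arrow, and C7 bears two.

The two atoms of the breaking bond end up as the two termini of the diene. C4 is a carbon with two groups on it, and C7 is a methylene end. The product is drawn with a defined geometry at C4-C3, and C4 is no stereocentre there.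

How far has the breaking of C4-C7 come at the saddle point, and where does that stand among steps of the same class?

At B3LYP-D3(BJ)/def2-SVP in the gas phase: electronic energies, counted from the minimum at the reactant end of the path; a bond's progress is the share made of its change in Wiberg bond order between the path's two ends. 32.9 kcal/mol up to the saddle point, -9.4 kcal/mol from end to end of the path. At the saddle point C4-C7 measures 2.22 Å (bond order 0.54). At the saddle point the breaking bond has come 48% of its way; its class, 210 steps computed alike, has a median of 45%, with eight of ten from 41% to 49%: this step lies at the upper edge of that span, within a point of its end. Up to a reaction energy of -9.5 kcal/mol, their median, these steps make up the more downhill half, with saddle points at a median of 46%; the other half at 43%: 3 points apart, the more downhill half the further along, but step by step no tie bears it out (a correlation of +0.08 between reaction energy and progress): in this class the two halves do not part clearly; this step is of the less downhill half. Three classes, computed alike and ordered by their median reaction energies, each with that median and, behind it, the median of how far the bonds have come at its saddle points: 67 steps of the kind an allylboration of an aldehyde: -36.4 kcal/mol, 38%; 43 steps of the kind a retro-Diels-Alder loss of an alkene from a bicyclooctadiene to an arene: -10.3 kcal/mol, 50%; this step's own class, 210 steps: -9.5 kcal/mol, 45%. Within 4 points of the median of this step's class: there lie eight of ten or more of its steps, and so much a next step of the class has to allow for.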